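`C1CCC([C@@H:2]([O:4][CH:7]=[CH2:6])[CH:9]=[CH2:5])C1`

A: Start with the ring in which the bonds change: C2, O4, C7, C6, C5 and C9, six reacting atoms. The reactant is `C1CCC([C@@H:2]([O:4][CH:7]=[CH2:6])[CH:9]=[CH2:5])C1`, an allyl vinyl ether with a cyclopentyl group on C2.
B: And the product?
A: `C1CCC(/[CH:2]=[CH:9]/[CH2:5][CH2:6][CH:7]=[O:4])C1`. C6-C5 forms between the two methylene ends, and O4-C2 breaks. C7-O4 rises to a double bond, giving the aldehyde, and C2-C9 rises to a double bond. C6-C7 drops to a single bond, and C9-C5 drops to a single bond.
B: One bond made, one broken, all in the same step. What shape does the ring take at the saddle point?
A: The optimised transition state has it as a boat.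
B: Then the real question. How high is the barrier, and which number do we mean when we say that?
A: We need a convention before any value: barriers are counted from the reactant at its lowest located minimum; unless something else is named they are given in electronic energy, in the gas phase, at ωB97M-V/def2-TZVP//B3LYP-D3(BJ)/def2-SVP.
B: Good. The bare value, then.
A: The calculation finds a 36.0 kcal/mol barrier in electronic energy above the reactant at its lowest located minimum at ωB97M-V/def2-TZVP//B3LYP-D3(BJ)/def2-SVP in the gas phase.
B: What happens once the vibrations are counted at absolute zero?
A: On that point, going from electronic energy to electronic energy with zero-point energy at B3LYP-D3(BJ)/def2-SVP in the gas phase lowers the barrier, counted from the reactant at its lowest located minimum, by 1.4 kcal/mol. The result is a 34.6 kcal/mol barrier in electronic energy with zero-point energy above the reactant at its lowest located minimum at ωB97M-V/def2-TZVP//B3LYP-D3(BJ)/def2-SVP in the gas phase.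
B: And with the thermal terms?
A: For these, going from electronic energy to enthalpy at B3LYP-D3(BJ)/def2-SVP in the gas phase lowers the barrier, counted from the reactant at its lowest located minimum, by 1.7 kcal/mol. That leaves a 34.3 kcal/mol barrier in enthalpy above the reactant at its lowest located minimum at ωB97M-V/def2-TZVP//B3LYP-D3(BJ)/def2-SVP in the gas phase.
B: Now the entropy term. Where does the free energy land?
A: With every mode harmonic, the saddle point stands at a 35.9 kcal/mol barrier in free energy (harmonic, 1 atm) above the reactant at its lowest located minimum at ωB97M-V/def2-TZVP//B3LYP-D3(BJ)/def2-SVP in the gas phase. As a shift, going from electronic energy to free energy (harmonic, 1 atm) at B3LYP-D3(BJ)/def2-SVP in the gas phase moves the barrier, counted from the reactant at its lowest located minimum, by 0.1 kcal/mol, which counts as about the same.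
B: The chain and the five-membered carbocycle have soft vibrations. How are they handled in the other treatment?
A: After Grimme, the entropy of each vibration is placed between that of a harmonic oscillator and that of a free rotor, closer to the rotor the softer the vibration is, while zero-point energy and enthalpy stay harmonic.
B: Does the standard state matter for this step?
A: One molecule goes in and one comes out. In the harmonic treatment the other standard state has a 35.9 kcal/mol barrier in free energy (harmonic, 1 M) above the reactant at its lowest located minimum at ωB97M-V/def2-TZVP//B3LYP-D3(BJ)/def2-SVP in the gas phase.
B: And the barrier with the soft modes treated Grimme's way?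
A: Computed that way, the step has a 35.4 kcal/mol barrier in free energy (low modes after Grimme, 1 atm) above the reactant at its lowest located minimum at ωB97M-V/def2-TZVP//B3LYP-D3(BJ)/def2-SVP in the gas phase.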